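Let's start with what the forecaster had in front of it: the structures, the list of bonds that change, the level of theory and the medium. What it did not have was a single number from the calculation. You are in the same position now, so take a moment with the drawing. The reaction on the board is `CC(C)C[C@@H:9]1[CH:4]=[CH:3][CH2:7][S:6]1(=O)=O>>CC(C)C/[CH:9]=[CH:4]\[CH:3]=[CH2:7].O=[S:6]=O`.

What can you read off it? The starting molecule is a five-membered ring. Going round, the ring runs from S6 to C9, on to C4 and C3, then to C7 and back to S6. The sulfur carries two oxygens. C9 bears the isobutyl group, and C7 is a plain methylene end. The one double bond of the ring lies between C4 and C3.

Now compare the two sides. The ring opens at sulfur, and sulfur dioxide leaves. Both C9-S6 and C7-S6 break. In the drawn diene, C9-C4 rises to a double bond, C3-C7 rises to a double bond, and C4-C3 drops to a single bond.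

So what would somebody reason from this alone? Take the height of the barrier. The forecaster reasoned that two strong sigma bonds would have to stretch before the diene conjugation and the stable sulfur dioxide fragment paid back the cost. It reasoned that this cost would fix the barrier.

What about the two breaking bonds? They differ in what sits at their carbon ends. The forecaster reasoned that an alkyl group would stabilise partial radical or cationic character at a carbon as its bond to sulfur lengthened. It reasoned that C9-S6 should therefore be further along at the transition state, and that it should be longer than C7-S6.

And the look of the transition state? The forecaster judged that both bonds would be stretched while the diene would not yet be planar and the sulfur fragment would not yet be free. It concluded that the transition state should be central.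

That leaves you with three questions: the barrier, the two lengths and the look of the saddle point. Let's take them one at a time, and let the calculation answer.

Before we touch an energy, note that the level is ωB97M-V/def2-TZVP//B3LYP-D3(BJ)/def2-SVP in the gas phase and the energies are given in electronic energy, unless something else is named; a barrier is counted from the reactant at its lowest located minimum. How high is the climb, then? The calculation gives this ring opening a barrier of 37.9 kcal/mol in electronic energy above the reactant at its lowest located minimum at ωB97M-V/def2-TZVP//B3LYP-D3(BJ)/def2-SVP in the gas phase. The blind forecast of 33.0 kcal/mol for the barrier in electronic energy above the reactant at its lowest located minimum at ωB97M-V/def2-TZVP//B3LYP-D3(BJ)/def2-SVP in the gas phase was 4.9 kcal/mol too low.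

And what lies beyond the saddle point? Once the diene and sulfur dioxide have parted, the calculation arrives at an 18.2 kcal/mol reaction energy in electronic energy between the separate, relaxed molecules of the two sides at ωB97M-V/def2-TZVP//B3LYP-D3(BJ)/def2-SVP in the gas phase.

Now for the geometry, beginning at the substituted carbon. The ring starts with C9-S6 measuring 1.87 Å at the reactant end of the path. The optimised saddle point has C9-S6 measuring 2.34 Å at the transition state. The forecast of 2.45 Å for C9-S6 was 0.11 Å too long, which counts as a hit.

Turn to the methylene end of the ring. Here the path opens with C7-S6 measuring 1.84 Å at the reactant end of the path. At the saddle point you find C7-S6 measuring 2.35 Å at the transition state. The forecast of 2.30 Å for C7-S6 was 0.05 Å too short, which counts as a hit. Set the two side by side: C9-S6 at the transition state, 2.34 Å, and C7-S6, 2.35 Å, are about the same.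

Distances are one gauge of progress, and bond orders are another. For that second gauge, note that the bond orders are of Wiberg's kind, in the IAO basis and the charges are IAO charges, at B3LYP-D3(BJ)/def2-SVP. The two bonds to sulfur show a C9-S6 bond order of 0.33 at the transition state and a C7-S6 bond order of 0.33. Along the four carbons, the same point has a C9-C4 bond order of 1.35, a C3-C7 bond order of 1.39 and a C4-C3 bond order of 1.50.

What happens at sulfur itself? S6 carries 1.89 e on S6 at the reactant end of the path, and the calculation then has 1.50 e on S6 at the transition state.

How do the bonds move along the path? Along the path the bonds change in one stage, and along the path C9-S6 and C7-S6 change together. The calculation assigns a synchronicity of 0.99 at the transition state.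

So how far have the two bonds come at the saddle point? C9-S6 stands at 57% of its change in bond order at the transition state, and C7-S6 stands at 56% of its change in bond order. The two breaking bonds have made 57% of their change in bond order on average. The blind forecast that the transition state would be central holds: the transition state is central.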